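Let us draw the two molecules side by side. On the left we have the methyl member, `C[C:2]1=[CH:9][C@@:5]2(C(F)(F)F)[CH:10]=[CH:11][C@@H:3]1[C:8](=O)[O:6]2`, and on the right the trifluoromethyl member, `O=[C:8]1[C@@H:3]2[CH:11]=[CH:10][C@:5](C(F)(F)F)([O:6]1)[CH:9]=[C:2]2C(F)(F)F`. Both carry a bridge of C8 and O6 with its carbonyl, held to the ring by C3 and C5. C5 bears a trifluoromethyl group in both drawings. The ring holds two double bonds, C2-C9 and C10-C11. The group that varies stands on C2, which is bonded to C3 and reaches C5 through C9. So the change sits next to a reacting atom and bears no reacting bond itself.

For the methyl member, the step as drawn is `C[C:2]1=[CH:9][C@@:5]2(C(F)(F)F)[CH:10]=[CH:11][C@@H:3]1[C:8](=O)[O:6]2>>O=[C:8]=[O:6].C[c:2]1[cH:3][cH:11][cH:10][c:5](C(F)(F)F)[cH:9]1`. Two bonds must break, C3-C8 and C5-O6, carbon dioxide leaves, and a benzene ring stays behind. The trifluoromethyl member loses its bridge in the same way.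

What might the group on C2 do to all this? The forecaster reasoned that the driving force would be alike in both members, so the difference would have to come from the group on C2. The forecaster pictured negative charge building on C3 at the transition state. It reasoned that a trifluoromethyl group on C2 would steady that charge, whereas a methyl group would leave it less at ease. The forecaster expected the trifluoromethyl member to have the lower barrier, and it guessed a size for the gap.

Unless something else is named, an energy here is an electronic energy at ωB97M-V/def2-TZVP on geometries from B3LYP-D3(BJ)/def2-SVP in the gas phase, and a barrier is counted from the minimum at the reactant end of the path. The blind forecast that the trifluoromethyl member would have the lower barrier does not hold: the barrier in electronic energy above the minimum at the reactant end of the path at ωB97M-V/def2-TZVP//B3LYP-D3(BJ)/def2-SVP in the gas phase for the methyl member, 20.3 kcal/mol, is lower than that for the trifluoromethyl member, 22.0 kcal/mol. On the size of the difference, the blind forecast of 1.5 kcal/mol for the gap by which the trifluoromethyl member would lie below the other, both barriers taken in electronic energy above the minimum at the reactant end of the path at ωB97M-V/def2-TZVP//B3LYP-D3(BJ)/def2-SVP in the gas phase, came out 3.2 kcal/mol too large. Going from one member to the other, the barrier in electronic energy above the minimum at the reactant end of the path at ωB97M-V/def2-TZVP//B3LYP-D3(BJ)/def2-SVP in the gas phase of the methyl member lies 1.7 kcal/mol below that of the trifluoromethyl member.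

Now we go to the board with the two transition states and take the bonds one at a time. By bond order is meant the Wiberg bond order in the IAO basis, by charge the IAO charge, at B3LYP-D3(BJ)/def2-SVP. The varied group stands next to C3, so we ask about C3-C8 and then about C5-O6. At the transition state of the methyl member, C3-C8 is less advanced than C5-O6. Turning to the other structure, at the transition state of the trifluoromethyl member, C3-C8 is less advanced than C5-O6. Setting the two saddle points next to each other, the two members are about the same in the share of its change in bond order that C3-C8 has made, the share of its change in bond order that C5-O6 has made, the charge on C3, the charge on C5, the charge on O6 and the charge on C8, all at the transition state.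

Where does the step end? Each member sheds carbon dioxide and leaves a benzene ring with its groups on C2 and C5. The reaction energy in electronic energy between the minima at the two ends of the path at ωB97M-V/def2-TZVP//B3LYP-D3(BJ)/def2-SVP in the gas phase for the methyl member, -47.3 kcal/mol, is higher than that for the trifluoromethyl member, -49.3 kcal/mol.

One last pair of barriers goes on the board. The methyl member has a barrier of 14.9 kcal/mol in electronic energy above the minimum at the reactant end of the path at B3LYP-D3(BJ)/def2-SVP in the gas phase for the methyl member. The trifluoromethyl member has a barrier of 16.3 kcal/mol in electronic energy above the minimum at the reactant end of the path at B3LYP-D3(BJ)/def2-SVP in the gas phase for the trifluoromethyl member.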